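`CC(=O)c1ccc([S@:8](=O)[O:5][CH2:1][C:9]#[C:4]C)cc1`

The ring in which the bonds change holds five atoms, S8, O5, C1, C9 and C4, and the step as drawn is `CC(=O)c1ccc([S@:8](=O)[O:5][CH2:1][C:9]#[C:4]C)cc1>>CC(=O)c1ccc([S:8](=O)([C:4](C)=[C:9]=[CH2:1])=[O:5])cc1`. Walking round it on the left side: S8 carries the aryl ring, a terminal oxygen and O5; O5 is bonded to the methylene C1; C1 is bonded to C9; and C9 is triple-bonded to C4, which bears a methyl group. On the right side, C4-S8 forms and C1-O5 breaks. As drawn, O5-S8 rises to a double bond, C9-C1 rises to a double bond, and C4-C9 drops to a double bond. As drawn, from left to right, this step is a [2,3] rearrangement of a propargyl sulfinate to an allenyl sulfone.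

One saddle point, so how high is it? And what happens to that figure when the kind of energy changes, or when the level changes on the same geometries? Convention for these notes: unless something else is named, barriers are counted from the minimum at the reactant end of the path and given in electronic energy, in the gas phase, at ωB97M-V/def2-TZVP//B3LYP-D3(BJ)/def2-SVP. On that footing the calculation gives a 32.5 kcal/mol barrier in electronic energy above the minimum at the reactant end of the path at ωB97M-V/def2-TZVP//B3LYP-D3(BJ)/def2-SVP in the gas phase.

Now up the ladder of energy kinds. Zero-point energy is the vibrational energy a molecule keeps even in its lowest quantum state. With that term included, the saddle point stands at a 31.2 kcal/mol barrier in electronic energy with zero-point energy above the minimum at the reactant end of the path at ωB97M-V/def2-TZVP//B3LYP-D3(BJ)/def2-SVP in the gas phase. Seen from the geometry's own level, the barrier, counted from the minimum at the reactant end of the path, falls by 1.3 kcal/mol when electronic energy with zero-point energy takes the place of electronic energy at B3LYP-D3(BJ)/def2-SVP in the gas phase. Next rung: a 30.7 kcal/mol barrier in enthalpy above the minimum at the reactant end of the path at ωB97M-V/def2-TZVP//B3LYP-D3(BJ)/def2-SVP in the gas phase. The same comparison again: the barrier, counted from the minimum at the reactant end of the path, falls by 1.8 kcal/mol when enthalpy takes the place of electronic energy at B3LYP-D3(BJ)/def2-SVP in the gas phase. Free energy comes next, as a 33.3 kcal/mol barrier in free energy (harmonic, 1 atm) above the minimum at the reactant end of the path at ωB97M-V/def2-TZVP//B3LYP-D3(BJ)/def2-SVP in the gas phase. On the geometry's own level, the barrier, counted from the minimum at the reactant end of the path, moves by 0.8 kcal/mol when free energy (harmonic, 1 atm) takes the place of electronic energy at B3LYP-D3(BJ)/def2-SVP in the gas phase: the two values count as about the same. A different treatment of the low modes gives a 32.2 kcal/mol barrier in free energy (low modes after Grimme, 1 atm) above the minimum at the reactant end of the path at ωB97M-V/def2-TZVP//B3LYP-D3(BJ)/def2-SVP in the gas phase. Its comparison runs the same way: the barrier, counted from the minimum at the reactant end of the path, moves by 0.3 kcal/mol when free energy (low modes after Grimme, 1 atm) takes the place of electronic energy at B3LYP-D3(BJ)/def2-SVP in the gas phase: the two values count as about the same. Then the standard state, first for the harmonic treatment, which gives a 33.3 kcal/mol barrier in free energy (harmonic, 1 M) above the minimum at the reactant end of the path at ωB97M-V/def2-TZVP//B3LYP-D3(BJ)/def2-SVP in the gas phase. For the other treatment, the calculation has a 32.2 kcal/mol barrier in free energy (low modes after Grimme, 1 M) above the minimum at the reactant end of the path at ωB97M-V/def2-TZVP//B3LYP-D3(BJ)/def2-SVP in the gas phase.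

Back to bare electronic energy, this time swapping the level and keeping the structures. Keeping the structures of the saddle point and of the minima on both sides as B3LYP-D3(BJ)/def2-SVP gave them, the barrier in electronic energy above the minimum at the reactant end of the path in the gas phase is 33.6 kcal/mol at B3LYP-D3(BJ)/def2-SVP, 34.0 kcal/mol at B3LYP/6-31G(d), 38.4 kcal/mol at M06-2X/6-311+G(d,p), 27.0 kcal/mol at PBE0-D3(BJ)/def2-TZVP and 32.5 kcal/mol at ωB97M-V/def2-TZVP. Now each shift on its own. For the first pair, from B3LYP-D3(BJ)/def2-SVP to B3LYP/6-31G(d)//B3LYP-D3(BJ)/def2-SVP the barrier, counted from the minimum at the reactant end of the path, moves by 0.4 kcal/mol: the two values count as about the same; both barriers are in electronic energy in the gas phase. For the second, from B3LYP-D3(BJ)/def2-SVP to M06-2X/6-311+G(d,p)//B3LYP-D3(BJ)/def2-SVP the barrier, counted from the minimum at the reactant end of the path, rises by 4.8 kcal/mol; both barriers are in electronic energy in the gas phase. For the third, from B3LYP-D3(BJ)/def2-SVP to PBE0-D3(BJ)/def2-TZVP//B3LYP-D3(BJ)/def2-SVP the barrier, counted from the minimum at the reactant end of the path, falls by 6.6 kcal/mol; both barriers are in electronic energy in the gas phase.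

Where does the step lead? The step has a -12.1 kcal/mol reaction energy in electronic energy between the minima at the two ends of the path at ωB97M-V/def2-TZVP//B3LYP-D3(BJ)/def2-SVP in the gas phase. It also has a -0.2 kcal/mol reaction energy in electronic energy between the minima at the two ends of the path at B3LYP-D3(BJ)/def2-SVP in the gas phase.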